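`C[C:7]1=[CH:1]C[CH:8]=[CH:4]1.N#C[C:9]#[CH:3]`

Two new bonds have to be made, C1-C9 and C8-C3, and nothing has to break outright. C1-C7 and C4-C8 drop to a single bond, C7-C4 rises to a double bond, and C9-C3 goes from a triple to a double bond. One reactant is a substituted cyclopentadiene, `C[C:7]1=[CH:1]C[CH:8]=[CH:4]1` in one member and `N#CC1=CCC=C1` in the other. The second is `[CH:3]#[C:9]C#N`, whose C9 carries a cyano group.

What differs is a single group on C7: methyl in one member, cyano in the other. C7 gains no new bond in this step. It is bonded to C1, one end of the diene, and C1 is the atom that receives C9. The other new bond, C8-C3, starts at the other end of the diene, with C4 lying between C8 and C7.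

What has to be known? Does a group beside a reacting atom alter the barrier at all? If it does, does a difference appear at C1-C9, at C8-C3, or at neither?

The terms come before any number: energies are given in electronic energy at ωB97M-V/def2-TZVP//B3LYP-D3(BJ)/def2-SVP in the gas phase, unless something else is named, and a barrier is counted from the separated molecules. What does the swap do to the barrier? From the methyl member to the cyano member the barrier in electronic energy above the separated molecules at ωB97M-V/def2-TZVP//B3LYP-D3(BJ)/def2-SVP in the gas phase goes up by 2.1 kcal/mol, from 15.7 kcal/mol to 17.8 kcal/mol.

The two transition states come next. For them, the bond orders are of Wiberg's kind, in the IAO basis and the charges are IAO charges, at B3LYP-D3(BJ)/def2-SVP. Where on the path do they stand? The transition state is early in both members. The group stands one atom from C1, and the bond to ask about is C1-C9, then C8-C3: how much of its change has each made in the two members? The two members are about the same in the share of its change in bond order that C1-C9 has made, the share of its change in bond order that C8-C3 has made, the charge on C8, the charge on C9 and the charge on C3, all at the transition state. Which of the two has come further in the methyl member? C8-C3 is further along than C1-C9 at the transition state of the methyl member. And C1 itself, the reacting atom beside the group? The charge on C1 at the transition state of the cyano member, -0.08 e, is more positive than that at the transition state of the methyl member, -0.11 e.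

The step ends in the bridged bicycles `CC1=C[C@H]2C=C(C#N)[C@@H]1C2` and `N#CC1=C[C@H]2C=C(C#N)[C@@H]1C2`. What is the energy of that end point? The reaction energy in electronic energy between the separate, relaxed molecules of the two sides at ωB97M-V/def2-TZVP//B3LYP-D3(BJ)/def2-SVP in the gas phase for the methyl member, -41.4 kcal/mol, is lower than that for the cyano member, -39.2 kcal/mol.

A sceptic also asks how far the effect hangs on the method. The barrier in electronic energy above the separated molecules at B3LYP-D3(BJ)/def2-SVP in the gas phase for the cyano member, 12.7 kcal/mol, is higher than that for the methyl member, 10.1 kcal/mol.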